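The bonds that have to be made and broken carry their atom labels in the reaction as drawn, `O=[C:1]([N:2]=[N+:3]=[N-:4])[CH2:9]C1OCCO1>>[N:4]#[N:3].O=[C:1]=[N:2][CH2:9]C1OCCO1`. The step drawn here, read from left to right, is a Curtius rearrangement. One bond has to be made, C9-N2, and two have to be broken, C9-C1 and N2-N3. The reactant is a single molecule, an acyl azide. Its carbonyl carbon C1 bears a doubly bonded oxygen, the methylene carbon C9 and the azide nitrogen N2. The azide group is a chain of three nitrogens, N2, N3 and N4, with a formal positive charge on N3 and a formal negative charge on N4. N2 is bonded to C1 and to N3 and carries no formal charge as drawn. C9 bears two hydrogens and a carbon of a dioxolane ring, a five-membered ring of three carbons and two oxygens. That ring carbon stands between the two ring oxygens and bears one hydrogen. The ring stays intact as drawn, joined to C9 on both sides of the arrow. In the one step drawn, C9 passes from C1 to N2 while N3 and N4 part from N2. C1-N2, a single bond in the reactant, rises to a double bond. N3-N4, a double bond in the reactant, becomes the triple bond of dinitrogen, a separate molecule made of N3 and N4. In the other product, an isocyanate, C1 now bears two double bonds, one to oxygen and one to N2, and N2 now bears C9. Both products are drawn free of formal charges. Counted from the reactant at its lowest located minimum: electronic energies, gas phase, geometries from B3LYP-D3(BJ)/def2-SVP throughout. -9.1 kcal/mol: by so much this step's barrier moves from B3LYP-D3(BJ)/def2-SVP, 36.8 kcal/mol, to ωB97M-V/def2-TZVP, 27.7 kcal/mol. Its class, 203 steps computed alike, has a median of -8.0 kcal/mol for that change, with eight of ten from -9.1 kcal/mol to -7.2 kcal/mol: this step lies at the lower edge of that span. For a next step of this class computed alike: add the class's median to the barrier at B3LYP-D3(BJ)/def2-SVP and allow for 1.1 kcal/mol: so near the sum came to the barrier at ωB97M-V/def2-TZVP in eight of ten or more of these steps. Tried on this step: 28.8 kcal/mol expected, 27.7 kcal/mol found at ωB97M-V/def2-TZVP: off by 1.1 kcal/mol, inside the allowance.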